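Start with the bonds: in `CC(=O)/[CH:4]=[N+:1](/C)[O-:9].C[C:7]#[CH:2]>>CC(=O)[C@H:4]1[N:1](C)[O:9][C:7](C)=[CH:2]1` you have to make C4-C2 and O9-C7. As drawn, from left to right, this step is a 1,3-dipolar cycloaddition of a nitrone to an alkyne. What is gone on the product side? Nothing breaks outright as drawn: the double bond C4-N1 drops to a single bond, and the triple bond C2-C7 appears as a double bond on the right. What are you looking at on the left? Two molecules. In the nitrone, C4 carries an acetyl group and one hydrogen, while N1 carries a methyl group and the formal positive charge, and O9, bonded to N1, holds the formal negative charge. The alkyne is propyne: C2 is its terminal carbon, with one hydrogen, and C7 carries a methyl group. And on the right? You have one neutral molecule, with a five-membered ring of C4, N1, O9, C7 and C2. Which end of the alkyne meets which end of the nitrone? O9 is bonded to the methyl-bearing C7, and C4 to the hydrogen-bearing C2. What does C4 look like in the product? It has four different neighbours, namely hydrogen, the acetyl group, N1 and C2, and it is drawn with one defined configuration. Only the level of the energy changes: the geometries are those of B3LYP-D3(BJ)/def2-SVP; electronic energies in the gas phase are used throughout; reaction energies are differences between the separate, relaxed molecules of the two sides. This step's reaction energy reads -41.5 kcal/mol at B3LYP/def2-SVP and -47.6 kcal/mol at B3LYP-D3(BJ)/def2-SVP; that is a shift of -6.1 kcal/mol. Over 416 counted steps of this class, the shift has a median of -6.9 kcal/mol, eight of ten from -8.7 kcal/mol to -5.4 kcal/mol; this step is among those counted and lies inside that span. For a further step in this class, take 6.9 kcal/mol off its reaction energy at B3LYP/def2-SVP to estimate the one at B3LYP-D3(BJ)/def2-SVP, with a margin of 1.8 kcal/mol, as far as that span reaches from the median; that margin is on the change of level alone. Worked on this step, -41.5 kcal/mol less 6.9 kcal/mol makes -48.4 kcal/mol; the value computed at B3LYP-D3(BJ)/def2-SVP is -47.6 kcal/mol; 0.8 kcal/mol apart, inside the margin.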